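I start with the bonds in `C[C:10]#[N+:2][C-:8](C1CC1)[CH:6]=[C:3](C)[CH3:4]>>C/[CH:10]=[N:2]/[C:8](C1CC1)=[CH:6]\[C:3](C)=[CH2:4]`: H4-C4 has to break and H4-C10 has to form. The step drawn here, read from left to right, is a [1,6] shift of hydrogen from a methyl group, cis to the dipole on the far carbon of the vinyl group, to the nitrile carbon of a C-vinyl nitrile ylide, giving a 2-azatriene.

Now I read the atoms. C4 is a methyl carbon on C3. C3 carries a second methyl group and a double bond to C6. C6 is joined to C8. C8 bears a cyclopropyl ring and the formal minus charge. N2 bears the formal plus charge and a triple bond to C10, and C10 carries a methyl group. One hydrogen moves, and the chain has to answer. C4-C3 rises to a double bond. C3-C6 drops to a single bond. C6-C8 rises to a double bond. The triple bond at N2 has to become a double bond.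

What does the saddle point look like? How long are the two bonds to H4 there? The optimised structure has H4-C10 at 1.44 Å and H4-C4 at 1.30 Å at the transition state. I need one convention now: the bond orders are of Wiberg's kind, in the IAO basis and the charges are IAO charges, at B3LYP-D3(BJ)/def2-SVP.

How far has each bond come? H4-C10 has covered 42% of the way to its product bond order at the transition state, and H4-C4 has covered 43% of the way to its product bond order. H4-C4 and H4-C10 are about equally far along at the transition state. I also check the degree of balance and find a synchronicity of 0.99 at the transition state.

What about the chain? At the saddle point I find a bond order of 1.24 for C4-C3 at the transition state, a bond order of 1.52 for C3-C6 and a bond order of 1.27 for C6-C8.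

Does the charge on the moving hydrogen change on the way? I compare 0.13 e on H4 at the reactant end of the path with 0.13 e on H4 at the transition state.

Where on the path does this point lie? The transition state is central, and the path runs in one stage.

Now I turn to the energy. Unless something else is named, an energy here is an electronic energy at ωB97M-V/def2-TZVP on geometries from B3LYP-D3(BJ)/def2-SVP in the gas phase and a barrier is counted from the reactant at its lowest located minimum. How high is the step? The path has a barrier of 13.8 kcal/mol above the reactant at its lowest located minimum, in electronic energy at ωB97M-V/def2-TZVP//B3LYP-D3(BJ)/def2-SVP in the gas phase.

Where does the step end? I arrive at a -26.0 kcal/mol reaction energy between the reactant and the product, each at its lowest located minimum, in electronic energy at ωB97M-V/def2-TZVP//B3LYP-D3(BJ)/def2-SVP in the gas phase.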